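We begin with what the forecaster has in front of it: the drawn structures, the bonds that change, the level, the medium and the question asked, and no number of the calculation at all. So let us put the reaction on the board: `C[C:8](=[CH2:4])[C:1](F)=[CH2:5].Fc1c(F)c(F)c(C[CH:6]=[O:2])c(F)c1F>>C[C:8]1=[C:1](F)[CH2:5][C@@H:6](Cc2c(F)c(F)c(F)c(F)c2F)[O:2][CH2:4]1`.

The step drawn here, read from left to right, is a hetero-Diels-Alder reaction of a diene with a heterodienophile.

Partner A is `[CH2:4]=[C:8](C)[C:1](=[CH2:5])F`, which bears C1, C4, C5 and C8, and partner B is `[O:2]=[CH:6]Cc1c(F)c(F)c(F)c(F)c1F`, which bears O2 and C6.

Let us read the drawing slowly. Partner A carries a methyl group on C8 and a fluorine on C1, and C4 and C5 are its two methylene ends. In partner B, C6 and O2 make up the aldehyde group, and C6 is joined through a methylene to a pentafluorophenyl ring. Two bonds form, C5-C6 and C4-O2, and a ring of six atoms closes. In the same step C6-O2 drops to a single bond, C1-C8 rises to a double bond, and C5-C1 and C8-C4 drop to single bonds.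

Now we follow the forecaster's thinking. It reasoned that the fluorine on C1 and the methyl group on C8 would push electron density toward the end carbons. It thought that this would make C5 in particular nucleophilic. The forecaster judged the aldehyde to be activated as an electrophile by the fluorinated ring. It expected C5 to attack C6 ahead of the weaker interaction between O2 and C4. It expected C5-C6 to be the shorter forming bond at the saddle point, and it expected C4-O2 to stay considerably longer. The forecaster argued that an aldehyde with no Lewis acid would be a poor partner and that partner A would offer no strong donor. It reasoned from these two points toward a figure for the barrier. The forecaster judged that the transition state should be central, since bond-forming progress would be intermediate and partner A would have only partly lost its conjugation.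

Now we turn to the calculation. The optimised saddle point carries a single imaginary frequency of 557i cm-1. We write up a C5-C6 distance of 2.01 Å at the transition state. The forecast of 2.05 Å for C5-C6 came out 0.04 Å too long, which counts as a hit. Beside it on the board goes a C4-O2 distance of 2.08 Å. The forecast of 2.35 Å for C4-O2 came out 0.27 Å too long. For scale, we add a C5-C6 distance of 1.53 Å at the product end of the path and a C4-O2 distance of 1.41 Å. Within the motion across the saddle point, of the stretching of the two forming bonds in the imaginary mode, C5-C6 makes up 70%.

How far have the bonds come? By bond order is meant the Wiberg bond order in the IAO basis, by charge the IAO charge, at B3LYP-D3(BJ)/def2-SVP. The bond order of C5-C6 at the transition state, 0.50, is larger than that of C4-O2, 0.32. C5-C6 has covered 51% of the way to its product bond order at the transition state, and C4-O2 has covered 33% of the way to its product bond order. On average the two forming bonds stand at 42% of their change in bond order. The bonds inside partner A stand at a bond order of 1.33 for C1-C8, a bond order of 1.36 for C5-C1 and a bond order of 1.48 for C8-C4. The carbonyl bond of partner B shows a bond order of 1.44 for C6-O2. We note as well a synchronicity of 0.79 at the transition state. Along the path the bonds change in one stage. The blind forecast that the transition state would be central holds: the saddle point is central.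

Let us look at the charge passing between the two molecules. At the saddle point, partner A has given up 0.24 e of charge at the transition state, and partner B has taken up 0.24 e of charge at the transition state.

Energies come next, and we fix the convention for them. Unless something else is named, an energy here is an electronic energy at ωB97M-V/def2-TZVP on geometries from B3LYP-D3(BJ)/def2-SVP in the gas phase and a barrier is counted from the separated molecules. This step's numbers are for its exo transition state. We start with the cost of bending the partners and the return from bringing them into contact. The 26.4 kcal/mol of electronic energy to distort partner A, the 16.4 kcal/mol of electronic energy to distort partner B and the electronic interaction energy of -24.8 kcal/mol between them add up to the barrier of 18.0 kcal/mol in electronic energy above the separated molecules at B3LYP-D3(BJ)/def2-SVP in the gas phase. For the step as a whole, the calculation has a reaction energy that comes to -29.1 kcal/mol in electronic energy between the separate, relaxed molecules of the two sides at ωB97M-V/def2-TZVP//B3LYP-D3(BJ)/def2-SVP in the gas phase. We can also surround the molecules with a continuum. Going from the gas phase to the SMD (solvation model based on density) continuum model of toluene at B3LYP-D3(BJ)/def2-SVP, in electronic energy, moves the barrier, counted from the separated molecules, by 0.8 kcal/mol: the two values count as about the same. Going from the gas phase to the SMD (solvation model based on density) continuum model of acetonitrile at B3LYP-D3(BJ)/def2-SVP, in electronic energy, raises the barrier, counted from the separated molecules, by 1.1 kcal/mol.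

The height of the barrier goes on the board at the end.

Keeping the structures of the saddle point and of the minima on both sides as B3LYP-D3(BJ)/def2-SVP gave them, the barrier in electronic energy above the separated molecules in the gas phase is 18.0 kcal/mol at B3LYP-D3(BJ)/def2-SVP, 25.8 kcal/mol at B3LYP/6-31G(d), 20.7 kcal/mol at M06-2X/6-31G(d), 25.3 kcal/mol at M06-2X/def2-TZVP and 24.6 kcal/mol at ωB97M-V/def2-TZVP. The blind forecast of 26.0 kcal/mol for the barrier in electronic energy above the separated molecules at ωB97M-V/def2-TZVP//B3LYP-D3(BJ)/def2-SVP in the gas phase came out 1.4 kcal/mol too high, which counts as a hit.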